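The forecaster could see the two drawn molecules, the list of bonds that change, and the shape asked for; it could see no energy, no length and no bond order. The reaction is `Cl[C:2]([CH:8]=[CH2:6])=[CH2:9].CNC(=O)[CH:3]=[CH2:1]>>CNC(=O)[C@@H:3]1[CH2:9][C:2](Cl)=[CH:8][CH2:6][CH2:1]1`. In the naming used below, partner A is `[CH2:6]=[CH:8][C:2](=[CH2:9])Cl`, which bears C2, C6, C8 and C9, and partner B is `[CH2:1]=[CH:3]C(=O)NC`, which bears C1 and C3. Read off the drawing, C6 and C9 are the two methylene ends of the four-carbon chain of partner A, and the chlorine stands on C2, next to C9. In partner B the methylamide group is attached to C3, and C1 is the free methylene end. C6-C1 forms and C9-C3 forms, so a ring closes, and the product `CNC(=O)[C@H:3]1[CH2:1][CH2:6][CH:8]=[C:2](Cl)[CH2:9]1` is a cyclohexene that carries the chlorine on a carbon of its double bond. C8-C2 rises to a double bond. C6-C8 drops to a single bond, C2-C9 drops to a single bond, and C1-C3 drops to a single bond.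

The forecaster reasoned that the amide group draws electron density out of the double bond of partner B and that C1 should be the carbon left poorest in electrons. It thought that the chlorine feeds some density toward C9 while also pulling density away through the single bond. The forecaster judged that the pairing asked for, C9 with C3 and C6 with C1, is the electronically less suitable orientation, so the climb should lie somewhat above that of the other orientation. It pictured both partners as moderately activated and expected a barrier of the kind usual for such a pair in the gas phase. For the geometry the forecaster expected C6-C1 to be the shorter of the two new contacts and C9-C3 to be the longer. It reasoned that the unsuitable pairing should keep the difference between the two lengths small. The forecaster argued that both contacts would still stand above the length of a finished bond, so the saddle point should lie midway along the path.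

The optimised saddle point has the six reacting atoms in one ring, in the exo arrangement with the amide carbonyl group s-cis to the C1-C3 double bond, and it shows a single imaginary frequency of 471i cm-1. On the course of the reaction, the path runs in one stage. The contact at the free end of partner B comes out as C6-C1 at 2.14 Å at the transition state. On this distance, the forecast of 2.18 Å for C6-C1 was 0.04 Å too long, which counts as a hit. The contact at the amide-bearing carbon is found as C9-C3 at 2.39 Å. The forecast of 2.30 Å for C9-C3 was 0.09 Å too short, which counts as a hit.

The next question is how high the saddle point lies. As the convention for every energy, barriers are counted from the separated molecules; unless something else is named they are given in electronic energy, in the gas phase, at ωB97M-V/def2-TZVP//B3LYP-D3(BJ)/def2-SVP. The choice of functional and basis set enters in the following way: with the saddle point and the minima on both sides kept as optimised at B3LYP-D3(BJ)/def2-SVP, the barrier in electronic energy above the separated molecules in the gas phase comes to 10.7 kcal/mol at B3LYP-D3(BJ)/def2-SVP, 14.0 kcal/mol at B3LYP-D3(BJ)/def2-TZVP, 14.5 kcal/mol at M06-2X/6-311+G(d,p), 14.6 kcal/mol at ωB97X-D/def2-SVP and 17.0 kcal/mol at ωB97M-V/def2-TZVP. For the height of the climb, the blind forecast of 19.5 kcal/mol for the barrier in electronic energy above the separated molecules at ωB97M-V/def2-TZVP//B3LYP-D3(BJ)/def2-SVP in the gas phase was 2.5 kcal/mol too high.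

The remaining question is where along the path the saddle point stands, and that is asked of the bond orders. Throughout, by bond order is meant the Wiberg bond order in the IAO basis, by charge the IAO charge, at B3LYP-D3(BJ)/def2-SVP. The calculation finds that C6-C1 has covered 40% of the way to its product bond order at the transition state and that C9-C3 has covered 29% of the way to its product bond order. Over the pair, the two forming bonds have made 35% of their change in bond order on average. As to the position of the saddle point, the blind forecast that the transition state would be central does not hold: the transition state is early.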